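Look first at what sits on the reacting atoms. The diene `C[C:8]1=[CH:9]C[CH:6]=[CH:1]1` is a five-membered ring that carries a methyl group on C8, an inner carbon of the diene; its outer carbons C9 and C6 bear only hydrogen. The partner `N#C/[CH:5]=[CH:2]\C#N` has a cyano group on C5 and another on C2, both on one side of the double bond. What has to happen? C9-C5 forms and C6-C2 forms, and the product is `CC1=C[C@H]2C[C@@H]1[C@H](C#N)[C@@H]2C#N`. At the exo transition state the reacting atoms make a ring of six atoms.

How high should the climb be? The forecaster reasoned that the ring locks the diene in the shape needed for bonding, so that no price would be paid beforehand. It thought the two cyano groups would speed the addition, and that the methyl group would help somewhat as a weak donor. It expected a strong release of energy from trading two pi bonds for two sigma bonds, and it thought that the bicyclic frame would temper this release.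

Now you need a convention: what follows is electronic energy at ωB97M-V/def2-TZVP on geometries from B3LYP-D3(BJ)/def2-SVP in the gas phase wherever nothing else is named, with each barrier counted from the separated molecules. For this saddle point the calculation finds a 9.8 kcal/mol barrier in electronic energy above the separated molecules at ωB97M-V/def2-TZVP//B3LYP-D3(BJ)/def2-SVP in the gas phase. On the height of the climb: the blind forecast of 15.0 kcal/mol for the barrier in electronic energy above the separated molecules at ωB97M-V/def2-TZVP//B3LYP-D3(BJ)/def2-SVP in the gas phase came out 5.2 kcal/mol too high. The other side of the step shows a reaction energy in electronic energy between the separate, relaxed molecules of the two sides at ωB97M-V/def2-TZVP//B3LYP-D3(BJ)/def2-SVP in the gas phase that comes to -33.5 kcal/mol. The blind forecast of -31.0 kcal/mol for the reaction energy in electronic energy between the separate, relaxed molecules of the two sides at ωB97M-V/def2-TZVP//B3LYP-D3(BJ)/def2-SVP in the gas phase came out 2.5 kcal/mol too high.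

Is that the only figure you may quote for this saddle point? Walk through the kinds of energy. Zero-point energy is the vibrational energy that a molecule keeps even in its lowest state. With it you get an 11.6 kcal/mol barrier in electronic energy with zero-point energy above the separated molecules at ωB97M-V/def2-TZVP//B3LYP-D3(BJ)/def2-SVP in the gas phase. Next comes an 11.0 kcal/mol barrier in enthalpy above the separated molecules at ωB97M-V/def2-TZVP//B3LYP-D3(BJ)/def2-SVP in the gas phase. Then the harmonic free energy: a 24.2 kcal/mol barrier in free energy (harmonic, 1 atm) above the separated molecules at ωB97M-V/def2-TZVP//B3LYP-D3(BJ)/def2-SVP in the gas phase. Treat the low modes differently and you have a 24.7 kcal/mol barrier in free energy (low modes after Grimme, 1 atm) above the separated molecules at ωB97M-V/def2-TZVP//B3LYP-D3(BJ)/def2-SVP in the gas phase. Change the standard state as well and you read a 22.8 kcal/mol barrier in free energy (low modes after Grimme, 1 M) above the separated molecules at ωB97M-V/def2-TZVP//B3LYP-D3(BJ)/def2-SVP in the gas phase.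

And from where do you count? The two partners can form a complex, and from there the same saddle point stands as a 16.3 kcal/mol barrier in electronic energy above the complex of the two partners at ωB97M-V/def2-TZVP//B3LYP-D3(BJ)/def2-SVP in the gas phase.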